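I look at what sits on the reacting atoms in `CC(C)[C:6](=O)[C:3](C)(N)[CH3:8]>>C[C:3](N)=[CH2:8].CC(C)[CH:6]=O`. C3 carries four groups: a methyl group, an amino group, C8 and C6. C3 has no hydrogen of its own. C8 is the second methyl group on C3, and H8 is one of its hydrogens. C6 is the carbonyl carbon, with its oxygen and an isopropyl group. So H8 starts on C8 and ends on C6. C8 and C6 are both bonded to C3, so the hydrogen crosses between two neighbours of one atom.

Now I list the bonds. One bond forms: C6-H8. Two bonds break: C8-H8 and C3-C6. C3-C8 rises to a double bond. One fragment keeps the amino group and the methyl group on C3. The other keeps the oxygen and the isopropyl group on C6, and gains H8. At the transition state the reacting atoms form a ring of four atoms: H8, C8, C3 and C6. I will follow these changes by length and by bond order: by bond order is meant the Wiberg bond order in the IAO basis, by charge the IAO charge.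

Before any number, I set down what a forecaster made of these structures. The forecaster reasoned that a four-atom hydrogen shift coupled to carbon-carbon cleavage should be electronically disfavoured and that the barrier should be high. The forecaster thought the amino group on C3 would moderate this. It reasoned that the nitrogen lone pair should stabilise cationic character at C3 as C3-C6 stretched. The forecaster pictured C6 as a reasonable acceptor of a hydride-like hydrogen. The forecaster expected C3-C6 to loosen ahead of the hydrogen transfer, with H8 still closer to C8 than to C6 at the saddle point. It judged that this unevenness would still leave the saddle point roughly midway between the two ends. The forecaster argued that full cleavage of C3-C6 would give no viable species, and that the hydrogen would follow promptly. It concluded that the path should run in one stage.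

That leaves me four things to check: the height, the place of the top, the sequence of the bonds, the form of the path. I take them in the order the path offers them.

Now I walk the path from the reactant end. I need the convention for energies. Unless something else is named, an energy here is an electronic energy at B3LYP-D3(BJ)/def2-SVP in the gas phase, and a barrier is counted from the minimum at the reactant end of the path. I start with H8. How close is it to C6, and how firmly does it still sit on C8? I ask the same of the bond between C3 and C6. At 2% of the stretch of the path in which the bonds change the electronic energy at B3LYP-D3(BJ)/def2-SVP in the gas phase is 28.2 kcal/mol above the minimum at the reactant end of the path, with C6-H8 at 1.86 Å (bond order 0.04), C8-H8 at 1.10 Å (0.91), C3-C6 at 1.62 Å (0.87).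

Next I go to the top of the climb. How high is it? For the top the calculation finds a 79.2 kcal/mol barrier in electronic energy above the minimum at the reactant end of the path at B3LYP-D3(BJ)/def2-SVP in the gas phase. Right beside it stands an 81.5 kcal/mol barrier in electronic energy above the minimum at the reactant end of the path at ωB97M-V/def2-TZVP//B3LYP-D3(BJ)/def2-SVP in the gas phase. Concerning the height, the blind forecast of 60.0 kcal/mol for the barrier in electronic energy above the minimum at the reactant end of the path at B3LYP-D3(BJ)/def2-SVP in the gas phase was 19.2 kcal/mol too low.

Where does that top lie in the stretch? The transition state comes at 48% of the stretch of the path in which the bonds change. On the place of the saddle point, the blind forecast that the transition state would be central holds: judged by how far the bond changes have come, the transition state is central.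

Then the sequence. At what point does each bond reach the middle of its change? I take the three bonds in turn. C8-H8 reaches half of its change at 40% of the stretch of the path in which the bonds change, C6-H8 reaches half of its change at 43% of that stretch, and C3-C6 reaches half of its change at 53% of that stretch. And at the top itself, how do they stand against one another? C6-H8 is further along than C3-C6 at the transition state, and at the transition state, C3-C6 is less advanced than C8-H8. The blind forecast that C3-C6 would change before C8-H8 along the path has the numbers leaning against it: they put C8-H8 ahead, though not by enough on every measure for a firm call. As for the form of the path, the forecast that the path would run in one stage holds: along the path the bonds change in one stage.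

Now the closing part of the stretch, and the same three bonds once more. I look at H8 on its new partner and at what remains between the two fragments. At 99% of the stretch of the path in which the bonds change the electronic energy at B3LYP-D3(BJ)/def2-SVP in the gas phase is 44.4 kcal/mol above the minimum at the reactant end of the path, with C6-H8 at 1.11 Å (bond order 0.87), C8-H8 at 2.06 Å (0.01), C3-C6 at 2.29 Å (0.11). At 99% of that stretch the path is not yet at its end: the energy there lies 27.5 kcal/mol above the minimum at the product end of the path. The step as a whole carries a reaction energy of 16.9 kcal/mol in electronic energy between the minima at the two ends of the path at B3LYP-D3(BJ)/def2-SVP in the gas phase.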